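`C/[N+:2]([CH2-:7])=[CH:1]\C#N.C[CH:8]=[CH2:6]`

One group separates the two reactions: the methyl group on C8 of the alkene `[CH2:6]=[CH:8]C` gives way to a nitro group in `[CH2:6]=[CH:8][N+](=O)[O-]`. The other partner stays `[CH2-:7]/[N+:2](C)=[CH:1]/C#N` in both members, with a methyl group on N2, a methylene end at C7 and a cyano group on C1. Two bonds form, C1-C8 and C7-C6, and C8-C6 and N2-C1 each drop to a single bond. Each member ends as a five-membered ring, `C[C@H:8]1[CH2:6][CH2:7][N:2](C)[C@H:1]1C#N` for the methyl member and `C[N:2]1[CH2:7][CH2:6][C@@H:8]([N+](=O)[O-])[C@H:1]1C#N` for the nitro member. Going round the ring, the atoms run N2, C7, C6, C8, C1, with the varied group next to the carbon that bears the cyano group. The change therefore sits directly on an atom that gains a bond, and one atom away from the carbon C6, which gains the other new bond.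

Three questions are open. How high is the barrier in each member? How far has each new bond come at the transition state? Where does the step end?

The energies need a convention: unless something else is named, an energy here is an electronic energy at ωB97M-V/def2-TZVP on geometries from B3LYP-D3(BJ)/def2-SVP in the gas phase, and a barrier is counted from the separated molecules. In the calculation, going from the methyl member to the nitro member lowers the barrier in electronic energy above the separated molecules at ωB97M-V/def2-TZVP//B3LYP-D3(BJ)/def2-SVP in the gas phase by 7.5 kcal/mol, from 3.1 kcal/mol to -4.4 kcal/mol.

The transition state carries the shape endo in the methyl member and endo in the nitro member. Its bonds can now be taken one at a time, and by bond order is meant the Wiberg bond order in the IAO basis, by charge the IAO charge, at B3LYP-D3(BJ)/def2-SVP. The varied group stands on C8. The bond to ask about now is C1-C8. At this carbon, the share of its change in bond order that C1-C8 has made at the transition state of the methyl member, 25%, is larger than that at the transition state of the nitro member, 9%. Then comes the bond at the neighbouring carbon, C7-C6. For this bond, the share of its change in bond order that C7-C6 has made at the transition state of the methyl member, 32%, is larger than that at the transition state of the nitro member, 19%. As for the place of these saddle points on the path, the transition state is early in both members.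

What about the charges on the reacting carbons? At the end of the new bond that lies one atom away from the group, the charge on C6 at the transition state of the nitro member, -0.28 e, is more positive than that at the transition state of the methyl member, -0.32 e. For the remaining reacting carbons, the two members are about the same in the charge on C1, the charge on C7 and the charge on C8, all at the transition state.

The end of the step comes next, with the five-membered ring in place. Here, the reaction energy in electronic energy between the separate, relaxed molecules of the two sides at ωB97M-V/def2-TZVP//B3LYP-D3(BJ)/def2-SVP in the gas phase for the methyl member, -63.6 kcal/mol, and that for the nitro member, -64.2 kcal/mol, are about the same.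

The barrier can also be read from the energies of the geometry calculation itself: the barrier in electronic energy above the separated molecules at B3LYP-D3(BJ)/def2-SVP in the gas phase for the methyl member, -0.3 kcal/mol, is higher than that for the nitro member, -9.4 kcal/mol.

How does the barrier go with the progress of C7-C6 at the transition state?

In this pair the lower barrier in electronic energy above the separated molecules at ωB97M-V/def2-TZVP//B3LYP-D3(BJ)/def2-SVP in the gas phase goes with the smaller share of its change in bond order that C7-C6 has made at the transition state.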